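Trust the drawing and nothing else at the outset: `C[C@@:9]12[CH:5]=[CH:8][C@@H:2]([C:6](=O)[O:10]1)[CH:1]=[C:7]2C(F)(F)F>>C[c:9]1[cH:5][cH:8][cH:2][cH:1][c:7]1C(F)(F)F.O=[C:6]=[O:10]`. C9 carries a methyl group and is bonded to O10, C5 and C7. C7, its neighbour, carries a trifluoromethyl group and is joined to C1 by a double bond. C2 carries one hydrogen and is bonded to C1, C8 and C6. C6 holds a carbonyl oxygen and is bonded to O10. Three bridges of two atoms each link C2 and C9: C6 and O10, C8 and C5, C1 and C7. C8-C5 is the other double bond of the reactant. On the right of the arrow stand a six-membered carbon ring, with the methyl group on C9 and the trifluoromethyl group on the adjacent C7, and carbon dioxide, which holds C6 and O10. Two bonds break as drawn: C2-C6 and C9-O10. C9 is the atom that parts with O10, and C2 the atom that parts with C6. The bridge of C6 and O10 leaves, and the other two bridges stay in the ring.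

As drawn, from left to right, this step is a retro-Diels-Alder loss of carbon dioxide from the bicyclic adduct of a 2-pyrone and an alkyne.

A drawing gives no distances and no energies, and a sceptic asks for both. Two conventions come ahead of any number. The level is B3LYP-D3(BJ)/def2-SVP in the gas phase and the energies are given in electronic energy, unless something else is named; a barrier is counted from the minimum at the reactant end of the path. Bond orders are Wiberg bond orders in the IAO basis.

Nearest the reactant end, how long are C2-C6 and C9-O10, and what is the order of each bond? 2% into the stretch of the path in which the bonds change, the electronic energy at B3LYP-D3(BJ)/def2-SVP in the gas phase stands at 3.4 kcal/mol above the minimum at the reactant end of the path; C2-C6 is 1.57 Å long (bond order 0.87), C9-O10 is 1.59 Å long (0.79). Along the path the bonds change in one stage.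

Where does the transition state lie? The transition state comes at 35% of the stretch of the path in which the bonds change. How long are C2-C6 and C9-O10 at that point? 35% into the stretch of the path in which the bonds change, the electronic energy at B3LYP-D3(BJ)/def2-SVP in the gas phase stands at 12.5 kcal/mol above the minimum at the reactant end of the path; C2-C6 is 1.74 Å long (bond order 0.65), C9-O10 is 1.93 Å long (0.44). How high is that pass, then? The path has a barrier in electronic energy above the minimum at the reactant end of the path at B3LYP-D3(BJ)/def2-SVP in the gas phase that comes to 12.5 kcal/mol. Beside it stands a barrier in electronic energy above the minimum at the reactant end of the path at ωB97M-V/def2-TZVP//B3LYP-D3(BJ)/def2-SVP in the gas phase that comes to 17.3 kcal/mol. And how far have the bond changes come there, taken as a set? Judged by how far the bond changes have come at the transition state, 39% on average (under 40% early, over 60% late), the transition state is early; the per cent of the stretch says where it lies on the way, which is another measure.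

Now look past the pass, at the two bridgehead atoms C2 and C9: how much of C2-C6 and C9-O10 still stands? 74% into the stretch of the path in which the bonds change, the electronic energy at B3LYP-D3(BJ)/def2-SVP in the gas phase stands at 6.3 kcal/mol below the minimum at the reactant end of the path; C2-C6 is 2.14 Å long (bond order 0.20), C9-O10 is 2.21 Å long (0.08). The point at 74% of that stretch is not the path's end: its energy stands 45.9 kcal/mol above the minimum at the product end of the path. The step has a reaction energy in electronic energy between the minima at the two ends of the path at B3LYP-D3(BJ)/def2-SVP in the gas phase that comes to -52.2 kcal/mol.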